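I start with the bonds in `CO[C:1](=[O:5])[N-:7][N+:4]#[C:9]c1ncco1>>CO[c:1]1[o:5][c:9](-c2ncco2)[n:4][n:7]1`. C9-O5 has to form. That is the one new bond as drawn, and I see none that breaks. C1-O5 drops to a single bond. N7-C1 rises to a double bond. C9-N4 is drawn as a triple bond on the left, with a positive charge on N4 and a negative charge on N7, and it drops to a double bond. One open chain closes on itself.

As drawn, from left to right, this step is a ring closure of an N-acyl nitrile imine to a 1,3,4-oxadiazole. The ring closes through the carbonyl oxygen of the alkoxycarbonyl group on nitrogen, not through that group's alkoxy oxygen.

Now I want a height. How high is the saddle point? Which kind of energy do I quote it in? Where do I start the count? I take these questions one at a time, and I fix one reference number before I touch the others.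

Read every energy as electronic energy at ωB97M-V/def2-TZVP on geometries from B3LYP-D3(BJ)/def2-SVP in the gas phase unless the sentence names something else, and every barrier as measured from the reactant at its lowest located minimum. On that footing, the step has a barrier of 9.9 kcal/mol at ωB97M-V/def2-TZVP//B3LYP-D3(BJ)/def2-SVP in the gas phase, in electronic energy, above the reactant at its lowest located minimum. That is my anchor.

Next I keep the saddle point fixed and change the kind of energy. I take zero-point energy, and the calculation has a barrier of 9.4 kcal/mol at ωB97M-V/def2-TZVP//B3LYP-D3(BJ)/def2-SVP in the gas phase, in electronic energy with zero-point energy, above the reactant at its lowest located minimum. Enthalpy is my next kind, with a barrier of 8.7 kcal/mol at ωB97M-V/def2-TZVP//B3LYP-D3(BJ)/def2-SVP in the gas phase, in enthalpy, above the reactant at its lowest located minimum. Then comes harmonic free energy, with a barrier of 10.9 kcal/mol at ωB97M-V/def2-TZVP//B3LYP-D3(BJ)/def2-SVP in the gas phase, in free energy (harmonic, 1 atm), above the reactant at its lowest located minimum. I switch the treatment of the low modes and write down a barrier of 10.3 kcal/mol at ωB97M-V/def2-TZVP//B3LYP-D3(BJ)/def2-SVP in the gas phase, in free energy (low modes after Grimme, 1 atm), above the reactant at its lowest located minimum.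

One choice remains for a free energy. The standard state is the reference concentration or pressure at which each species, dissolved or not, enters that free energy. I change that reference for the harmonic case and get a barrier of 10.9 kcal/mol at ωB97M-V/def2-TZVP//B3LYP-D3(BJ)/def2-SVP in the gas phase, in free energy (harmonic, 1 M), above the reactant at its lowest located minimum. The Grimme treatment then stands at a barrier of 10.3 kcal/mol at ωB97M-V/def2-TZVP//B3LYP-D3(BJ)/def2-SVP in the gas phase, in free energy (low modes after Grimme, 1 M), above the reactant at its lowest located minimum.

The method behind the geometries has its own shifts, and I check those too. At B3LYP-D3(BJ)/def2-SVP in the gas phase, electronic energy with zero-point energy in place of electronic energy moves the barrier, counted from the reactant at its lowest located minimum, by 0.5 kcal/mol, which counts as about the same. At B3LYP-D3(BJ)/def2-SVP in the gas phase, enthalpy in place of electronic energy lowers the barrier, counted from the reactant at its lowest located minimum, by 1.2 kcal/mol. At B3LYP-D3(BJ)/def2-SVP in the gas phase, free energy (low modes after Grimme, 1 atm) in place of electronic energy moves the barrier, counted from the reactant at its lowest located minimum, by 0.4 kcal/mol, which counts as about the same. At B3LYP-D3(BJ)/def2-SVP in the gas phase, free energy (low modes after Grimme, 1 M) in place of electronic energy moves the barrier, counted from the reactant at its lowest located minimum, by 0.4 kcal/mol, which counts as about the same.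

Now the count itself. Every barrier so far starts from the reactant at its lowest located minimum. The path has a starting point of its own at its reactant end. Counted from there, the step has a barrier of 7.0 kcal/mol at ωB97M-V/def2-TZVP//B3LYP-D3(BJ)/def2-SVP in the gas phase, in electronic energy, above the minimum at the reactant end of the path.

Where does the step lead?

The step has a reaction energy of -34.7 kcal/mol at ωB97M-V/def2-TZVP//B3LYP-D3(BJ)/def2-SVP in the gas phase, in electronic energy, between the minima at the two ends of the path.

The step also has a reaction energy of -23.8 kcal/mol at B3LYP-D3(BJ)/def2-SVP in the gas phase, in electronic energy, between the minima at the two ends of the path.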